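The question is which bonds change in the step `CC[C@@:6]1(c2ccc(F)cc2)[CH2:7][C:4](=O)[O:9]1>>CC[C:6](c1ccc(F)cc1)=[O:9].O=[C:4]=[CH2:7]` and what sits at its reacting atoms. As drawn, from left to right, this step is a [2+2] cycloreversion of a beta-lactone to a ketene and a carbonyl compound. C6 carries an ethyl group and a para-fluorophenyl group and is drawn as a stereocentre. Its neighbour C7 is a methylene carbon with two hydrogens, and C4 next to it carries a carbonyl oxygen. O9 is the ring oxygen, bonded to C6 and C4. The reactant is a single molecule with one four-membered ring, made of three carbons and one oxygen. The product side holds two separate molecules. One is the ketone `CC[C:6](=[O:9])c1ccc(F)cc1`, with C6 as its carbonyl carbon and O9 as its carbonyl oxygen. The other is the ketene `[CH2:7]=[C:4]=O`, with C7 as its methylene end and C4 as the carbon bearing oxygen. Two bonds break: C7-C6 and O9-C4. C6-O9 rises to a double bond, and C7-C4 rises to a double bond. Both pairs of atoms are neighbours in the ring. The two levels differ in how the energy is computed, not in the structures: the geometries are those of B3LYP-D3(BJ)/def2-SVP; reaction energies are differences between the separate, relaxed molecules of the two sides; the energies are electronic, in the gas phase. From M06-2X/def2-TZVP to ωB97M-V/def2-TZVP this step's reaction energy goes from 24.7 kcal/mol to 26.7 kcal/mol; that is a shift of +2.0 kcal/mol. In this class, with 167 steps counted, the median shift is +1.6 kcal/mol, with eight of ten between +1.0 kcal/mol and +2.1 kcal/mol; among those counted, this step lies inside that span. For a further step in this class, add 1.6 kcal/mol to the value at M06-2X/def2-TZVP, and the result estimates that step's reaction energy at ωB97M-V/def2-TZVP, usually to within 0.6 kcal/mol, that span's farthest reach from its median; such a margin covers the move from one level to the other and says nothing of the error left at the second. Applied to this step, the rule turns 24.7 kcal/mol into 26.3 kcal/mol (plus 1.6 kcal/mol); at ωB97M-V/def2-TZVP the calculation gives 26.7 kcal/mol; the difference, 0.4 kcal/mol, is inside the margin.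

How often such an estimate holds was counted on some computed cases of the class; for further cases it may hold less often.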